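Question: what does putting a cyano group in place of a trifluoromethyl group do to the loss of nitrogen from a fluorinated three-membered ring of one carbon and two nitrogens?

The single change is one group on the methylene carbon of the side chain. The trifluoromethyl member reacts as `FC(F)(F)C[C@:5]1([F:1])[N:8]=[N:9]1>>FC(F)(F)C[C:5][F:1].[N:8]#[N:9]`, and the cyano member starts from `N#CC[C:5]1([F:1])[N:8]=[N:9]1`. In both reactants the ring carbon C5 bears F1 and the methylene carbon, and the ring closes through N8 and N9. C5-N8 and C5-N9 break in each member. The varied group stands on neither C5 nor N8 nor N9, and the methylene carbon lies between it and C5. The change therefore sits on the chain, one atom removed from the carbon that loses two bonds.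

Two questions are open. What does a change at this position do to the barrier? And what does it do to the reacting atoms at the transition state?

The barrier comes first. For all the energies here, unless something else is named, barriers are counted from the reactant at its lowest located minimum and given in electronic energy, in the gas phase, at ωB97M-V/def2-TZVP//B3LYP-D3(BJ)/def2-SVP. The calculation finds that from the cyano member to the trifluoromethyl member the barrier in electronic energy above the reactant at its lowest located minimum at ωB97M-V/def2-TZVP//B3LYP-D3(BJ)/def2-SVP in the gas phase goes up by 1.1 kcal/mol, from 36.7 kcal/mol to 37.8 kcal/mol.

Now each member's transition state, for which the bond orders are of Wiberg's kind, in the IAO basis and the charges are IAO charges, at B3LYP-D3(BJ)/def2-SVP. As for its position on the path, the transition state is early in both members. The two bonds at C5 are the ones the change leads a chemist to ask about, with the atoms they join. How far have C5-N8 and C5-N9 come, how evenly do they change, and what charge do C5, N8 and N9 carry? The two members are about the same in the mean share of their change in bond order that the two breaking bonds have made, the charge on C5, the charge on N8, the charge on N9 and the synchronicity, all at the transition state.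

That leaves the end of the step. The trifluoromethyl member gives `F[C]CC(F)(F)F` and `N#N`, and the cyano member gives `N#CC[C]F` and the same nitrogen molecule. How do the two sides of each reaction compare in energy? The reaction energy in electronic energy between the separate, relaxed molecules of the two sides at ωB97M-V/def2-TZVP//B3LYP-D3(BJ)/def2-SVP in the gas phase for the trifluoromethyl member, 7.4 kcal/mol, is higher than that for the cyano member, 5.9 kcal/mol.

And the two barriers at the level used to optimise the structures? In the calculation, the barrier in electronic energy above the reactant at its lowest located minimum at B3LYP-D3(BJ)/def2-SVP in the gas phase for the cyano member, 36.3 kcal/mol, and that for the trifluoromethyl member, 37.2 kcal/mol, are about the same.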